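The difluoromethyl member: `C[N:1]([C:5](C(F)F)=[O:2])[Si:7](C)(C)C>>C/[N:1]=[C:5](\C(F)F)[O:2][Si:7](C)(C)C`. The ethyl member: `CC[C:5](=[O:2])[N:1](C)[Si:7](C)(C)C>>CC/[C:5]([O:2][Si:7](C)(C)C)=[N:1]\C`. Taken from left to right as drawn, each of the two reactions is a 1,3-shift of a silyl group from nitrogen to oxygen.

Start with what the two have in common. In the difluoromethyl member and the ethyl member alike, N1 carries a methyl group, Si7 carries three methyl groups, and C5 is bonded to both N1 and O2. On the left-hand side of each reaction stands a silylated amide: the trimethylsilyl group is on the amide nitrogen, and the carbonyl is intact. On the right-hand side stands an isomer of that amide, with the trimethylsilyl group on oxygen and a carbon-nitrogen double bond in place of the carbonyl. The bookkeeping is the same for both members: Si7-O2 forms, Si7-N1 breaks, N1-C5 rises to a double bond, and C5-O2 drops to a single bond. The one group that changes from one member to the other is the substituent on C5: a difluoromethyl group in the difluoromethyl member, an ethyl group in the ethyl member. On both sides of each reaction, that group is bonded directly to C5, an atom whose bonds change. The group's attached carbon is therefore next to C5 and two bonds from N1 and from O2.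

Neither the kind of energy nor the level changes: each number is an electronic reaction energy at B3LYP-D3(BJ)/def2-SVP; two reaction energies within 1.0 kcal/mol of each other are too close to call; otherwise the more negative one is named as the lower; for both members the reaction energy is taken between the reactant and the product, each at its lowest located minimum, right-hand side less left-hand side; in the solvent model no structure is relaxed again: reactants and products stand as optimised in the gas phase. In the gas phase the reaction energy of the difluoromethyl member is 4.4 kcal/mol and that of the ethyl member 4.9 kcal/mol, 0.5 kcal/mol from each other: no lower member is named. Taken in a conductor-like polarizable continuum model of acetonitrile, the reaction energy is 5.8 kcal/mol in the difluoromethyl member's case and 7.0 kcal/mol in the ethyl member's; the difluoromethyl member's reaction energy is the lower of the two, by 1.2 kcal/mol. The difference, the ethyl member's reaction energy less the difluoromethyl member's, is itself a reaction energy: that of a formal exchange, the ethyl member's reaction run forwards and the difluoromethyl member's run backwards. Between the gas phase and the conductor-like model of acetonitrile the shifts in reaction energy are +1.4 kcal/mol for the difluoromethyl member, +2.1 kcal/mol for the ethyl member: the difference goes from +0.5 kcal/mol to +1.2 kcal/mol, a change of 0.7 kcal/mol. For this class the count runs over 216 pairs, which draw on 160 reactions: this change of medium shifts a reaction energy by 2.0 kcal/mol and the difference within a pair by 0.4 kcal/mol, median sizes; in eight pairs out of ten the difference changes by at most 0.6 kcal/mol; ranking is possible in the gas phase for 95 pairs: in the conductor-like model of acetonitrile the ranking comes out the same in 68, opposite in none, too close to call in 27; the pairs counted for the class include this pair. If a further pair from the class is to be judged, estimate the difference in the conductor-like model of acetonitrile by the one in the gas phase; eight times out of ten the two lie within 0.6 kcal/mol; of the 95 ranked pairs the ranking survives in 68; a difference changes by 0.4 kcal/mol in the median, a reaction energy on its own shifts by 2.0 kcal/mol: at least twice as much; the counts compare one setting with the other and give no verdict on the continuum model. The rule, applied to this pair, misses by 0.7 kcal/mol, outside the 0.6 kcal/mol allowed; and a ranking is possible in the conductor-like model of acetonitrile (the difluoromethyl member lower) but not in the gas phase.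

How often such an estimate holds was counted on some computed cases of the class; for further cases it may hold less often.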